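The forecaster could see the drawn structures, the bonds that change, the level and the medium. It could see no number of the calculation: no energy, no length, no bond order. Here is the step as drawn: `FC(F)(F)[C:7](=[NH:6])[O:3][CH2:1]/[CH:5]=[CH:9]\c1ccc(Cl)cc1>>FC(F)(F)[C:7]([NH:6][C@@H:9](c1ccc(Cl)cc1)[CH:5]=[CH2:1])=[O:3]`. The step drawn here, read from left to right, is a [3,3]-sigmatropic rearrangement of an allylic imidate to an amide (the Overman type).

Start on the left. C7 carries the trifluoromethyl group, a double bond to N6 and a single bond to O3. From O3 the chain runs to the methylene carbon C1, then to C5, and a double bond joins C5 to C9, the carbon that carries the chlorophenyl ring. On the right, N6 sits on C9, C7 and O3 make up a carbonyl, and C1 has become the end of a vinyl group. So N6-C9 forms and O3-C1 breaks. C7-O3 rises to a double bond and N6-C7 drops to a single bond. C1-C5 rises to a double bond and C5-C9 drops to a single bond. The atoms N6, C7, O3, C1, C5 and C9 are a chain of six, and the new bond joins its two ends, so the reacting atoms close a ring of six.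

From these structures the forecaster reasoned that both bonds would change in one passage through a chair. It reasoned that the trifluoromethyl group on C7 would pull electron density from the imidate and favour the forming carbonyl, which should speed the step somewhat. The forecaster thought that the chlorophenyl group on C9 would matter more. The forecaster argued that N6 would be attacking a benzylic carbon and that positive character at C9 would spread into the ring. The breaking side of the transition state should then be somewhat dissociative. The forecaster inferred its figure for the barrier from these two effects.

On the geometry, the forecaster reasoned that the carbon-oxygen bond would be well on its way to breaking while the carbon-nitrogen bond would be only partly formed. The aryl group on C9 should keep the forming bond long at the saddle point. The breaking bond was expected to stand shorter than the forming one. The forecaster concluded that the transition state would lie between reactant and product, clearly neither early nor late, and would be central.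

A synthetic chemist can now go through those items one at a time, beginning with the energy. The level is M06-2X/def2-TZVP//B3LYP-D3(BJ)/def2-SVP in the gas phase and the energies are given in free energy (low modes after Grimme, 1 M), unless something else is named; a barrier is counted from the reactant at its lowest located minimum. This step's numbers are for its chair transition state. Across the whole step there is a -14.4 kcal/mol reaction energy in free energy (low modes after Grimme, 1 M) between the separate, relaxed molecules of the two sides at M06-2X/def2-TZVP//B3LYP-D3(BJ)/def2-SVP in the gas phase. The climb to the transition state comes out as a barrier in free energy (low modes after Grimme, 1 M) above the reactant at its lowest located minimum at M06-2X/def2-TZVP//B3LYP-D3(BJ)/def2-SVP in the gas phase that comes to 40.0 kcal/mol. The blind forecast of 26.0 kcal/mol for the barrier in free energy (low modes after Grimme, 1 M) above the reactant at its lowest located minimum at M06-2X/def2-TZVP//B3LYP-D3(BJ)/def2-SVP in the gas phase came out 14.0 kcal/mol too low.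

Next comes the geometry, starting with the bond that breaks. The starting imidate has O3-C1 measuring 1.45 Å at the reactant end of the path, and the optimised saddle point has O3-C1 measuring 2.08 Å at the transition state. The forecast of 1.95 Å for O3-C1 came out 0.13 Å too short, which counts as a hit. Now the new bond. The finished amide has N6-C9 measuring 1.46 Å at the product end of the path, and the saddle point has N6-C9 measuring 2.28 Å at the transition state. The forecast of 2.25 Å for N6-C9 came out 0.03 Å too short, which counts as a hit.

Lengths alone give a chemist only part of the story. For how far each bond has travelled, by bond order is meant the Wiberg bond order in the IAO basis, by charge the IAO charge, at B3LYP-D3(BJ)/def2-SVP. The two bonds in play show a bond order of 0.26 for N6-C9 at the transition state and a bond order of 0.30 for O3-C1. The atoms O3, C7 and N6 carry a bond order of 1.42 for C7-O3 and a bond order of 1.53 for N6-C7. The three carbons C1, C5 and C9 carry a bond order of 1.50 for C1-C5 and a bond order of 1.41 for C5-C9.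

The path has a single stage, and the calculation assigns it a synchronicity of 0.58 at the transition state. O3-C1 has covered 67% of the way to its product bond order at the transition state, while N6-C9 has covered 27% of the way to its product bond order. Along the path N6-C9 lags behind O3-C1. The two forming and breaking bonds have made 47% of their change in bond order on average at the transition state. As to where the transition state stands on the path, the blind forecast that the transition state would be central holds: the transition state is central.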